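`[CH2:7]=[S+:9][O-:1].C[C:4](C)=[CH:3]C=O>>C[C:4]1(C)[O:1][S:9][CH2:7][C@H:3]1C=O`

`[CH2:7]=[S+:9][O-:1].C[C:4](C)=[CH:3]c1ncco1>>C[C:4]1(C)[O:1][S:9][CH2:7][C@@H:3]1c1ncco1`

The two reactions drawn here belong to one class: read from left to right, each is a 1,3-dipolar cycloaddition of a sulfine (a thiocarbonyl oxide) to an alkene.

One group is exchanged between the two reactions: the substituent on C3, which is a formyl group in the formyl member and an oxazol-2-yl ring in the oxazol-2-yl member. The formyl group is a carbon bearing one hydrogen and a doubly bonded oxygen; the oxazol-2-yl ring is a five-membered ring of three carbons, one nitrogen and one oxygen, joined to C3 through the carbon that lies between its nitrogen and its oxygen. The sulfine is common to both members: C7 is a methylene carbon doubly bonded to S9, which carries a formal positive charge and is also bonded to O1, which carries a formal negative charge. The alkene partner has the double bond C3-C4; C4 bears two methyl groups, C3 one hydrogen and the exchanged group. In both members two bonds form, C7-C3 and O1-C4, and no bond breaks as drawn. C7-S9 drops to a single bond, as does C3-C4. C3 is one end of the new bond C7-C3, so the exchanged group sits directly on an atom that gains a bond. Each product is a saturated five-membered ring running O1, S9, C7, C3, C4, free of formal charges, with two methyl groups on C4 and the formyl group or the oxazol-2-yl ring on C3.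

A gap is called only where it is larger than 1.0 kcal/mol; the geometries come from the gas phase for both media; the numbers compared are electronic energies at B3LYP-D3(BJ)/def2-SVP; either member's barrier starts from the separated molecules. The barriers in the gas phase are 7.4 kcal/mol for the formyl member and 8.1 kcal/mol for the oxazol-2-yl member; the gap, 0.7 kcal/mol, is too close to call. In a conductor-like polarizable continuum model of toluene one finds a barrier of 8.1 kcal/mol for the formyl member and of 9.2 kcal/mol for the oxazol-2-yl member, a gap of 1.1 kcal/mol with the formyl member as the lower. The change from the gas phase to the conductor-like model of toluene moves the formyl member's barrier by +0.7 kcal/mol and the oxazol-2-yl member's by +1.1 kcal/mol; with its sign, as the oxazol-2-yl member's barrier less the formyl member's, the gap reads +0.7 kcal/mol and then +1.1 kcal/mol: a move of 0.4 kcal/mol. Across 436 counted pairs of 356 reactions in this class, the median size of a barrier's move is 1.2 kcal/mol, that of a gap's move 0.3 kcal/mol; 0.6 kcal/mol or less is the move of eight gaps in ten; the order that is called in the gas phase, in 297 pairs, stands in the conductor-like model of toluene in 272, is turned round in none and is too close to call in 25; this pair is one of those counted. If a further pair of this class is in question, take the gap in the gas phase as the estimate of the gap in the conductor-like model of toluene, usually to within 0.6 kcal/mol; a barrier by itself moves by 1.2 kcal/mol in the median, at least twice as far as a gap (0.3 kcal/mol); these numbers are on the change of medium alone, not on how true the continuum model is. Worked on this pair: a move of 0.4 kcal/mol, within the allowance of 0.6 kcal/mol; and an order that cannot be called in the gas phase is called in the conductor-like model of toluene: the lower barrier is the formyl member's.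

How often such an estimate holds was counted on some computed cases of the class; for further cases it may hold less often.

The def2-SVP basis is too small for the bonds of oxidised sulfur. On the same geometries the more reliable ωB97M-V/def2-TZVP gives gas-phase barriers of 16.4 kcal/mol for the formyl member and 18.3 kcal/mol for the oxazol-2-yl member. By those values the formyl member has the lower barrier.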